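Question: how high is the barrier for the exo ring closure between `[CH2-:8]/[N+:6](C)=[CH:2]/C#N` and `[CH2:9]=[CH:3][Se]C`, and how does that number depend on the way it is quoted?

Read the structures as drawn. In the first molecule, N6 carries a methyl group and a formal positive charge. On one side of it stands the methylene end C8 with a formal negative charge, on the other C2, which bears a cyano group. In the second molecule, C3 bears the methylselanyl group and C9 is an unsubstituted methylene end. C2-C3 forms and C8-C9 forms, and the product `C[Se][C@H]1CCN(C)[C@@H]1C#N` contains a five-membered ring with the cyano group and the selenium substituent on neighbouring carbons.

The forecaster reasoned that the cyano group stabilises the first molecule and that the selenium-bearing alkene is only weakly activated. It reasoned that this alkene should be a slightly better partner than a plain alkene, so the barrier was expected to lie close to that of such alkenes. For the reaction energy, the forecaster argued that the new carbon-carbon bonds should outweigh the alkene double bond and the delocalisation that are given up.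

For the energies a convention is needed: the level is ωB97M-V/def2-TZVP//B3LYP-D3(BJ)/def2-SVP in the gas phase and the energies are given in electronic energy, unless something else is named; a barrier is counted from the separated molecules. In that convention the saddle point stands at a barrier of 1.0 kcal/mol in electronic energy above the separated molecules at ωB97M-V/def2-TZVP//B3LYP-D3(BJ)/def2-SVP in the gas phase. On the height of this step, the blind forecast of 15.0 kcal/mol for the barrier in electronic energy above the separated molecules at ωB97M-V/def2-TZVP//B3LYP-D3(BJ)/def2-SVP in the gas phase lies 14.0 kcal/mol over the calculated value. The product side is fixed by a reaction energy in electronic energy between the separate, relaxed molecules of the two sides at ωB97M-V/def2-TZVP//B3LYP-D3(BJ)/def2-SVP in the gas phase that comes to -64.0 kcal/mol. The blind forecast of -41.0 kcal/mol for the reaction energy in electronic energy between the separate, relaxed molecules of the two sides at ωB97M-V/def2-TZVP//B3LYP-D3(BJ)/def2-SVP in the gas phase lies 23.0 kcal/mol over the calculated value.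

Now the starting point of the count. The two molecules form a complex on the way to the saddle point, and from there the calculation finds a barrier of 5.9 kcal/mol in electronic energy above the complex of the two partners at ωB97M-V/def2-TZVP//B3LYP-D3(BJ)/def2-SVP in the gas phase. At the level of the geometry, counted from the complex of the two partners the barrier in electronic energy at B3LYP-D3(BJ)/def2-SVP in the gas phase is 6.4 kcal/mol higher than counted from the separated molecules. One caution: in a basis of this size each partner borrows the other's basis functions once the two are close, which lowers the complex and the transition state by a few kcal/mol against the separated molecules (basis-set superposition).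

Next the level of theory: with the saddle point and the minima on both sides kept as optimised at B3LYP-D3(BJ)/def2-SVP, the barrier in electronic energy above the separated molecules in the gas phase comes to -2.6 kcal/mol at B3LYP-D3(BJ)/def2-SVP, 5.3 kcal/mol at B3LYP/6-31G(d), 0.1 kcal/mol at B3LYP-D3(BJ)/def2-TZVP, 2.2 kcal/mol at ωB97X-D/def2-TZVP and 1.0 kcal/mol at ωB97M-V/def2-TZVP. Against the geometry's own level, going from B3LYP-D3(BJ)/def2-SVP to B3LYP/6-31G(d)//B3LYP-D3(BJ)/def2-SVP, in electronic energy in the gas phase, raises the barrier, counted from the separated molecules, by 7.9 kcal/mol. With the other basis set and the same functional, going from B3LYP-D3(BJ)/def2-SVP to B3LYP-D3(BJ)/def2-TZVP//B3LYP-D3(BJ)/def2-SVP, in electronic energy in the gas phase, raises the barrier, counted from the separated molecules, by 2.7 kcal/mol. For one of the other functionals, going from B3LYP-D3(BJ)/def2-SVP to ωB97X-D/def2-TZVP//B3LYP-D3(BJ)/def2-SVP, in electronic energy in the gas phase, raises the barrier, counted from the separated molecules, by 4.7 kcal/mol.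

Finally the medium. For acetonitrile, going from the gas phase to a conductor-like polarizable continuum model of acetonitrile at B3LYP-D3(BJ)/def2-SVP, in electronic energy, raises the barrier, counted from the separated molecules, by 2.8 kcal/mol, and going from the gas phase to the SMD (solvation model based on density) continuum model of acetonitrile at B3LYP-D3(BJ)/def2-SVP, in electronic energy, raises the barrier, counted from the separated molecules, by 2.4 kcal/mol. For toluene, going from the gas phase to a conductor-like polarizable continuum model of toluene at B3LYP-D3(BJ)/def2-SVP, in electronic energy, raises the barrier, counted from the separated molecules, by 1.5 kcal/mol, and going from the gas phase to the SMD (solvation model based on density) continuum model of toluene at B3LYP-D3(BJ)/def2-SVP, in electronic energy, raises the barrier, counted from the separated molecules, by 1.3 kcal/mol.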